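Which bonds have to change when `[BH3-:7][NH3+:8].Cc1ccc([C:4](C(F)(F)F)=[O:3])cc1>>[BH2:7][NH2:8].Cc1ccc([C@@H:4](C(F)(F)F)[OH:3])cc1` goes from left to right, and what becomes of its barrier between two kinds of calculation?

Two bonds have to form, H8-O3 and H7-C4, and two have to break, H8-N8 and B7-H7. As drawn, from left to right, this step is a transfer of two hydrogens from an amine borane to a carbonyl group.

Take the two molecules on the left in turn. The amine borane, `[BH3-:7][NH3+:8]`, is a small molecule built on one boron-nitrogen bond, B7-N8. B7 carries three hydrogens, H7 among them, and N8 carries three hydrogens, H8 among them. As drawn, B7 bears a formal negative charge and N8 a formal positive charge, and the molecule as a whole is neutral.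

The other molecule, `Cc1ccc([C:4](=[O:3])C(F)(F)F)cc1`, is a ketone. Its carbonyl carbon C4 is double-bonded to O3 and carries two other groups: a trifluoromethyl group and a six-membered benzene ring. That ring has a methyl group para to the carbon that holds C4. Neither C4 nor O3 bears a hydrogen on this side of the arrow.

Each hydrogen crosses between the molecules: H7 passes from B7 to C4, and H8 passes from N8 to O3. The C4-O3 bond drops to a single bond. On the right, O3 is a hydroxyl oxygen bearing the former H8, and C4 bears the former H7 and has four different groups around it, drawn with one configuration. B7 and N8 stay bonded to each other. Each of them now bears two hydrogens, and the drawn formal charges are absent.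

Counted from the complex of the two partners: electronic energies, gas phase, geometries from B3LYP-D3(BJ)/def2-SVP throughout. The barriers here count from the complex to which the two molecules first bind: at B3LYP-D3(BJ)/def2-SVP it lies 11.4 kcal/mol below them, and from them the barrier would read -2.7 kcal/mol, a negative number. Keep basis-set superposition in mind: with a double-zeta basis, partners that sit close use each other's basis functions, so the complex and the saddle point both come out a few kcal/mol too low relative to the separated molecules. Between B3LYP-D3(BJ)/def2-SVP and B3LYP-D3(BJ)/def2-TZVP this step's barrier moves by +1.6 kcal/mol: from 8.7 kcal/mol to 10.3 kcal/mol. The class's own record, 155 steps computed alike: a median move of +1.4 kcal/mol, eight of ten from +0.7 kcal/mol to +1.9 kcal/mol: this step lies inside that span. A next step of this class computed alike: its barrier at B3LYP-D3(BJ)/def2-SVP plus the class's median, give or take 0.7 kcal/mol, is what to expect at B3LYP-D3(BJ)/def2-TZVP: it held in eight of ten or more of these steps. For this step too the sum came within the allowance: 10.1 kcal/mol, 0.2 kcal/mol from its barrier at B3LYP-D3(BJ)/def2-TZVP; with nothing added the two barriers lie 1.6 kcal/mol apart; this step is itself among the 155 steps counted.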